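I start with the drawn structures. The two reactants are `FC(F)(F)c1cccc(-[n:5]2[n:4][n:7][c:8](C(F)(F)F)[n:2]2)c1` and `COC[n:5]1[n:4][n:7][c:8](C(F)(F)F)[n:2]1`. Each ring has five atoms: four nitrogens and one carbon. C8 carries a trifluoromethyl group in both. N5 carries the group that varies: 3-(trifluoromethyl)phenyl in one member, methoxymethyl in the other. Two ring bonds must go. N5-N4 breaks. C8-N7 breaks. N4 and N7 leave as dinitrogen, `N#N`. The chain left behind is N5, N2 and C8, drawn with a formal negative charge on N5 and a formal positive charge on N2. That gives `FC(F)(F)C#[N+][N-]c1cccc(C(F)(F)F)c1` and `COC[N-][N+]#CC(F)(F)F`. The change sits directly on an atom that loses a bond.

I take the forecaster's reasoning before any number. To the forecaster, the comparison would rest on N5. It reasoned that N5 would take on negative charge as N5-N4 stretched. The forecaster reasoned that the lone pair on N5 could spread into the aryl ring. The forecaster expected the meta trifluoromethyl group to draw density away from N5 as well. The methoxymethyl group would offer no such ring. The forecaster concluded that the 3-(trifluoromethyl)phenyl member would have the lower barrier, and it guessed a definite gap between the two members.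

What follows is electronic energy at ωB97M-V/def2-TZVP on geometries from B3LYP-D3(BJ)/def2-SVP in the gas phase wherever nothing else is named, with each barrier counted from the minimum at the reactant end of the path. On the order of the two barriers, the blind forecast that the 3-(trifluoromethyl)phenyl member would have the lower barrier holds: the barrier in electronic energy above the minimum at the reactant end of the path at ωB97M-V/def2-TZVP//B3LYP-D3(BJ)/def2-SVP in the gas phase for the 3-(trifluoromethyl)phenyl member, 47.5 kcal/mol, is lower than that for the methoxymethyl member, 50.9 kcal/mol. The blind forecast of 3.0 kcal/mol for the gap by which the 3-(trifluoromethyl)phenyl member would lie below the other, both barriers taken in electronic energy above the minimum at the reactant end of the path at ωB97M-V/def2-TZVP//B3LYP-D3(BJ)/def2-SVP in the gas phase, came out 0.4 kcal/mol too small, which counts as a hit.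

I put the two members side by side once more. The barrier in electronic energy above the minimum at the reactant end of the path at ωB97M-V/def2-TZVP//B3LYP-D3(BJ)/def2-SVP in the gas phase of the methoxymethyl member lies 3.4 kcal/mol above that of the 3-(trifluoromethyl)phenyl member.

Now I go to the transition states, one bond at a time. The bond orders are of Wiberg's kind, in the IAO basis and the charges are IAO charges, at B3LYP-D3(BJ)/def2-SVP. The varied group stands on N5. The bond I ask about now is N5-N4. In the calculation, N5-N4 at the transition state of the 3-(trifluoromethyl)phenyl member, 2.33 Å, is longer than that bond at the transition state of the methoxymethyl member, 2.23 Å. Then comes C8-N7. The optimised structures have C8-N7 at 1.77 Å at the transition state of the 3-(trifluoromethyl)phenyl member and C8-N7 at 1.80 Å at the transition state of the methoxymethyl member.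

Next I check the reacting atoms. N5 holds the varied group. Here the computed picture is this pair: the charge on N5 at the transition state of the methoxymethyl member, -0.19 e, is more negative than that at the transition state of the 3-(trifluoromethyl)phenyl member, -0.16 e. I move along to N4, the atom that leaves N5. There, the charge on N4 at the transition state of the methoxymethyl member, -0.03 e, is more negative than that at the transition state of the 3-(trifluoromethyl)phenyl member, 0.00 e. I finish the atoms at the ring carbon. For that atom, the charge on C8 at the transition state of the 3-(trifluoromethyl)phenyl member, 0.01 e, and that at the transition state of the methoxymethyl member, 0.01 e, are about the same.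

Where on the path do the saddle points sit? The transition state is late in both members.

Where does the step end? The reaction energy in electronic energy between the minima at the two ends of the path at ωB97M-V/def2-TZVP//B3LYP-D3(BJ)/def2-SVP in the gas phase for the methoxymethyl member, 23.6 kcal/mol, is higher than that for the 3-(trifluoromethyl)phenyl member, 20.7 kcal/mol.

I take one more look at the two barriers. The 3-(trifluoromethyl)phenyl member has a 39.2 kcal/mol barrier in electronic energy above the minimum at the reactant end of the path at B3LYP-D3(BJ)/def2-SVP in the gas phase for the 3-(trifluoromethyl)phenyl member. The methoxymethyl member has a 43.3 kcal/mol barrier in electronic energy above the minimum at the reactant end of the path at B3LYP-D3(BJ)/def2-SVP in the gas phase for the methoxymethyl member.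

Does the N5-N4 distance at the transition state go along with the barrier here?

In this pair the lower barrier in electronic energy above the minimum at the reactant end of the path at ωB97M-V/def2-TZVP//B3LYP-D3(BJ)/def2-SVP in the gas phase goes with the longer N5-N4 distance at the transition state.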